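Student: What happens along the path of this reaction, `C/[N:6]=[NH+:4]/[C-:9](C)N.N[C:8]#[CH:1]>>C[N:6]1[CH:1]=[C:8](N)[C:9](C)(N)[NH:4]1`?

Tutor: The drawing alone tells us a good deal, so we begin there and take the two molecules one at a time. In `C/[N:6]=[NH+:4]/[C-:9](C)N` a chain runs from a methyl group on N6, through N6 and N4, to C9. N6 and N4 are joined by a double bond. N4 carries a hydrogen and the formal positive charge. C9, right next to it, carries the formal negative charge, a methyl group and an amino group. In `[CH:1]#[C:8]N` there is a triple bond between C8 and C1, with an amino group on C8 and a hydrogen on C1.

Now look at the other side of the arrow. The product `C[N:6]1[CH:1]=[C:8](N)[C:9](C)(N)[NH:4]1` holds a five-membered ring. Going round that ring, we pass N6, C1, C8, C9 and N4, and then arrive back at N6. Comparing the two sides, the new bonds are C9-C8 and N6-C1, and nothing drawn breaks. C8-C1 is drawn as a triple bond on the left of the arrow and as a double bond on the right, and N6-N4 drops from a double bond to a single bond. C9 ends up with four single bonds: to its methyl group, its amino group, N4 and C8. The product as drawn carries no formal charges.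

To walk along the path we need two conventions. Unless something else is named, an energy here is an electronic energy at B3LYP-D3(BJ)/def2-SVP in the gas phase, and a barrier is counted from the complex of the two partners. The bond orders are of Wiberg's kind, in the IAO basis and the charges are IAO charges.

We go from the reactant end towards the product end. The path runs in one stage. The atoms to watch are C9 and C8, which are to be joined, and N6 and C1, which are to be joined as well. 25% into the stretch of the path in which the bonds change, the electronic energy at B3LYP-D3(BJ)/def2-SVP in the gas phase stands at 14.6 kcal/mol above the complex of the two partners; C9-C8 is 2.57 Å long (bond order 0.14), N6-C1 is 2.21 Å long (0.26).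

Where does the transition state lie? The transition state lies at 31% of the stretch of the path in which the bonds change. Judged by how far the bond changes have come, the transition state is early.

How high is the climb to it? The calculation gives a barrier in electronic energy above the complex of the two partners at B3LYP-D3(BJ)/def2-SVP in the gas phase that comes to 14.9 kcal/mol. Beside it stands a barrier in electronic energy above the complex of the two partners at ωB97M-V/def2-TZVP//B3LYP-D3(BJ)/def2-SVP in the gas phase that comes to 17.8 kcal/mol.

Now return to C9-C8 and N6-C1. 99% into the stretch of the path in which the bonds change, the electronic energy at B3LYP-D3(BJ)/def2-SVP in the gas phase stands at 42.7 kcal/mol below the complex of the two partners; C9-C8 is 1.68 Å long (bond order 0.88), N6-C1 is 1.48 Å long (1.00). The point at 99% of that stretch is not the path's end: its energy stands 12.1 kcal/mol above the minimum at the product end of the path. Computed for the whole step is a reaction energy in electronic energy between the minima at the two ends of the path at B3LYP-D3(BJ)/def2-SVP in the gas phase that comes to -54.8 kcal/mol.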